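In `CC(C)C/[C:2](C)=[S+:5]/[O-:9].CC(=O)[C:1]#[CH:3]>>CC(=O)[C:1]1=[CH:3][C@@:2](C)(CC(C)C)[S:5][O:9]1`, two bonds have to be made, C2-C3 and O9-C1, and none is broken outright: C2-S5 drops to a single bond and C3-C1 drops to a double bond. S5-O9 is drawn as a single bond on both sides. The left-hand partner is a sulfine: C2 is doubly bonded to S5, S5 bears a formal positive charge and O9 a formal negative one. C2 also carries a methyl group and an isobutyl group. The right-hand partner is a terminal alkyne: C3 bears the hydrogen, C1 bears the acetyl group, and a triple bond joins the two. The atoms C2, S5 and O9 form a chain, and its two ends, C2 and O9, take up the new bonds. The two alkyne carbons receive them, so chain and alkyne close into a ring. The drawing fixes the orientation: O9 ends up on C1, the carbon with the acetyl group, and C2 ends up on C3, the carbon with the hydrogen. The product holds a ring of five atoms, in the sequence C1, C3, C2, S5, O9, with O9 closing back onto C1. Within it, a double bond joins C1 and C3, and the acetyl group stays on C1 outside the ring. C2 has three neighbours in the sulfine and four in the product: the methyl group, the isobutyl group, C3 and S5. These four are all different, so C2 becomes a stereocentre, drawn with one configuration. S5 and O9 bear no formal charge in the product, and S5 holds two single bonds, to C2 and to O9. The acetyl, methyl and isobutyl groups take no part in the bond changes as drawn. All of these changes belong to a single step with one saddle point, where the reacting atoms C1, C3, C2, S5 and O9 form a ring of five atoms. How high is the barrier of this step?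

No structure was relaxed in a solvent: each number there rests on single points at the gas-phase geometries and is set against the gas phase; energies are electronic, at B3LYP-D3(BJ)/def2-SVP, the barrier counted from the complex of the two partners; 0.5 kcal/mol or less counts as about the same. The calculation assigns this step a barrier of 18.3 kcal/mol in the gas phase. Acetonitrile lowers the barrier by 0.3 kcal/mol in the conductor-like model and lowers it by 1.1 kcal/mol in SMD: the first counts as about the same as in the gas phase. Toluene lowers the barrier by 0.1 kcal/mol in the conductor-like model and lowers it by 0.9 kcal/mol in SMD: the first counts as about the same as in the gas phase. Acetonitrile and toluene leave the barrier about where the other does, 0.2 kcal/mol apart, both in the conductor-like model. Charges are IAO charges. The labelled atoms are C1 and C3 of the alkyne and C2, S5 and O9 of the sulfine; at them C2-C3 and O9-C1 form, C2-S5 drops to a single bond, C3-C1 drops to a double bond, and S5-O9 stands as a single bond in both drawings. Signs aside, the labelled atoms bear 0.37 e less charge at the transition state than at the reactant end of the path. Of every 100 steps computed alike whose labelled atoms bear over 0.10 e less charge, signs aside, at the transition state, acetonitrile in the conductor-like model lowers the barrier in 31, leaves it about the same in 36 and raises it in 33: this step is one of the 36 with about the same barrier; in SMD acetonitrile lowers this step's barrier.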